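`[CH2:8]=[CH:5][CH:2]=[CH2:9].CCOC(=O)[C:7]#[C:1]CC`

The ring comes first. At the saddle point six reacting atoms form a ring: C8, C5, C2, C9, C7 and C1. I write the step down as drawn: `[CH2:8]=[CH:5][CH:2]=[CH2:9].CCOC(=O)[C:7]#[C:1]CC>>CCOC(=O)[C:7]1=[C:1](CC)[CH2:8][CH:5]=[CH:2][CH2:9]1`.

I read the left side. `[CH2:8]=[CH:5][CH:2]=[CH2:9]` is a chain of four carbons, with C8 and C9 as its methylene ends and C5-C2 as the single bond between its two double bonds. `CC[C:1]#[C:7]C(=O)OCC` has a triple bond between C7 and C1. C7 carries the ester group. C1 carries the ethyl group.

Now I read across to `CCOC(=O)[C:7]1=[C:1](CC)[CH2:8][CH:5]=[CH:2][CH2:9]1`. C8 joins C1, so C8-C1 forms. C9 joins C7, so C9-C7 forms. Two bonds form, and a ring of six carbons closes in the drawn product. C8-C5 drops to a single bond. C2-C9 drops to a single bond. C5-C2 rises to a double bond. C1-C7 is triple on the left and double on the right. The step drawn here, read from left to right, is a Diels-Alder reaction with an alkyne as the dienophile. Turning an acyl group about its bond to the alkyne carbon can give more than one saddle point, and only one of them is given here, so its barrier is not shown to be the lowest; in a check of twelve reactions of ester and ketone alkynes (b3lyp-d3bj with def2-svp, three starts each, one group turned) two or three were found, the next about as high as the lowest on ten.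

I have the structures, and now I need the energies. The geometries come from B3LYP-D3(BJ)/def2-SVP: the saddle point and the minima on both sides were optimised there. Each other level is a single point on those geometries. My questions are plain. What does each change of level do to the barrier? How high is this saddle point at each level? What energy lies between the two sides at each level? Unless something else is named, barriers are counted from the separated molecules and given in electronic energy, in the gas phase, at B3LYP-D3(BJ)/def2-SVP.

I take the shifts one level at a time. I begin with the level whose functional name stays and whose basis set changes. In electronic energy in the gas phase, the change from B3LYP-D3(BJ)/def2-SVP to B3LYP/6-31G(d)//B3LYP-D3(BJ)/def2-SVP raises the barrier, counted from the separated molecules, by 9.0 kcal/mol (this shift includes the effect of dropping the dispersion correction). Now I take another functional on the geometry's own basis set. In electronic energy in the gas phase, the change from B3LYP-D3(BJ)/def2-SVP to PBE0-D3(BJ)/def2-SVP//B3LYP-D3(BJ)/def2-SVP lowers the barrier, counted from the separated molecules, by 1.3 kcal/mol. One further functional goes on that same basis set. In electronic energy in the gas phase, the change from B3LYP-D3(BJ)/def2-SVP to ωB97X-D/def2-SVP//B3LYP-D3(BJ)/def2-SVP raises the barrier, counted from the separated molecules, by 4.2 kcal/mol. I keep that functional and change the basis set. In electronic energy in the gas phase, the change from B3LYP-D3(BJ)/def2-SVP to ωB97X-D/def2-TZVP//B3LYP-D3(BJ)/def2-SVP raises the barrier, counted from the separated molecules, by 6.9 kcal/mol. I keep that basis set and change the functional once again. In electronic energy in the gas phase, the change from B3LYP-D3(BJ)/def2-SVP to M06-2X/def2-TZVP//B3LYP-D3(BJ)/def2-SVP raises the barrier, counted from the separated molecules, by 5.2 kcal/mol.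

With the shifts in hand, I write down the barriers. The geometry's own level starts the list, and the order of the other levels stays. The saddle point has a barrier that comes to 14.8 kcal/mol above the separated molecules, in electronic energy at B3LYP-D3(BJ)/def2-SVP in the gas phase. Next comes a barrier that comes to 23.8 kcal/mol above the separated molecules, in electronic energy at B3LYP/6-31G(d)//B3LYP-D3(BJ)/def2-SVP in the gas phase. The second functional on the list brings a barrier that comes to 13.5 kcal/mol above the separated molecules, in electronic energy at PBE0-D3(BJ)/def2-SVP//B3LYP-D3(BJ)/def2-SVP in the gas phase. Then I write a barrier that comes to 19.0 kcal/mol above the separated molecules, in electronic energy at ωB97X-D/def2-SVP//B3LYP-D3(BJ)/def2-SVP in the gas phase. With the basis set changed, I write a barrier that comes to 21.7 kcal/mol above the separated molecules, in electronic energy at ωB97X-D/def2-TZVP//B3LYP-D3(BJ)/def2-SVP in the gas phase. The list closes with a barrier that comes to 20.0 kcal/mol above the separated molecules, in electronic energy at M06-2X/def2-TZVP//B3LYP-D3(BJ)/def2-SVP in the gas phase.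

One question remains: the energy between the two sides. I keep the same order of levels. The step has a reaction energy that comes to -67.6 kcal/mol between the separate, relaxed molecules of the two sides, in electronic energy at B3LYP-D3(BJ)/def2-SVP in the gas phase. Next comes a reaction energy that comes to -57.6 kcal/mol between the separate, relaxed molecules of the two sides, in electronic energy at B3LYP/6-31G(d)//B3LYP-D3(BJ)/def2-SVP in the gas phase. After that I write a reaction energy that comes to -77.5 kcal/mol between the separate, relaxed molecules of the two sides, in electronic energy at PBE0-D3(BJ)/def2-SVP//B3LYP-D3(BJ)/def2-SVP in the gas phase. Then stands a reaction energy that comes to -73.4 kcal/mol between the separate, relaxed molecules of the two sides, in electronic energy at ωB97X-D/def2-SVP//B3LYP-D3(BJ)/def2-SVP in the gas phase. With the basis set changed, I write a reaction energy that comes to -64.4 kcal/mol between the separate, relaxed molecules of the two sides, in electronic energy at ωB97X-D/def2-TZVP//B3LYP-D3(BJ)/def2-SVP in the gas phase. The list closes with a reaction energy that comes to -62.4 kcal/mol between the separate, relaxed molecules of the two sides, in electronic energy at M06-2X/def2-TZVP//B3LYP-D3(BJ)/def2-SVP in the gas phase.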